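You ask: when `[N-]=[N+]=O` meets `C=C(C)COC`, which end of it goes to which carbon?

Let us start with what the drawing tells us. In the labelled alkene, `COC[C:6](C)=[CH2:1]`, the double bond joins C6 to C1. C6 bears a methyl group and a methoxymethyl group, whereas C1 is a bare methylene end with two hydrogens. The ether oxygen of that group stands one carbon away from C6. In the other partner, `[N-:2]=[N+:3]=[O:5]`, three atoms stand in a row: N2 at one end, N3 in the centre and O5 at the other end. As drawn, N2 carries the formal negative charge and N3 the formal positive charge. Neither end bears a substituent.

Now the fork. Each end of that row of three atoms must find a carbon, and there are two ways to pair them. One way is drawn `[N-:2]=[N+:3]=[O:5].COC[C:6](C)=[CH2:1]>>COC[C@@:6]1(C)[O:5][N:3]=[N:2][CH2:1]1`: O5-C6 forms and N2-C1 forms. This is the substituted carbon at oxygen path. The other way is drawn `[N-:2]=[N+:3]=[O:5].COC[C:6](C)=[CH2:1]>>COC[C@:6]1(C)[N:2]=[N:3][O:5][CH2:1]1`: O5-C1 forms and N2-C6 forms. This is the substituted carbon at nitrogen path. In both, C6-C1 drops to a single bond and O5-N3 drops to a single bond. The products, `COC[C@:6]1(C)[CH2:1][N:2]=[N:3][O:5]1` and `COC[C@@:6]1(C)[CH2:1][O:5][N:3]=[N:2]1`, are both rings of five atoms. C6 is bonded to O5 in one and to N2 in the other.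

Which pairing would you pick from the structures alone? Here is what a forecaster expected before any energy was known. The forecaster reasoned that N2 would act as the electrophilic end of the dipole and O5 as the nucleophilic end. The forecaster reasoned that the filled frontier orbital of the alkene would be polarized toward C1. The forecaster argued that positive charge would sit best on C6 with its two substituents. N2 should then pair with C1, with O5 closing onto C6. The rival pairing would place cationic character on C1, out of reach of the alkyl groups. The forecaster expected that the substituted carbon at oxygen path would have the lower barrier. It guessed a definite size for the gap as well.

Now we need energies, and a convention for them: unless the sentence names something else, read every energy as electronic energy at ωB97M-V/def2-TZVP on geometries from B3LYP-D3(BJ)/def2-SVP in the gas phase and every barrier as measured from the separated molecules. On the order of the two barriers, the blind forecast that the substituted carbon at oxygen path would have the lower barrier holds: the barrier in electronic energy above the separated molecules at ωB97M-V/def2-TZVP//B3LYP-D3(BJ)/def2-SVP in the gas phase on the substituted carbon at nitrogen path, 29.7 kcal/mol, is higher than that on the substituted carbon at oxygen path, 28.2 kcal/mol. The blind forecast of 2.5 kcal/mol for the gap by which the substituted carbon at oxygen path would lie below the other, both barriers taken in electronic energy above the separated molecules at ωB97M-V/def2-TZVP//B3LYP-D3(BJ)/def2-SVP in the gas phase, came out 1.0 kcal/mol too large, which counts as a hit.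

Side by side, the barrier in electronic energy above the separated molecules at ωB97M-V/def2-TZVP//B3LYP-D3(BJ)/def2-SVP in the gas phase of the substituted carbon at oxygen path lies 1.5 kcal/mol below that of the substituted carbon at nitrogen path. The substituted carbon at oxygen path is favoured over the substituted carbon at nitrogen path, of the paths computed.

Where, then, do the two transition states differ? In each, the reacting atoms form a ring of five atoms. To compare them we need two more definitions: the charges are IAO charges and the bond orders are of Wiberg's kind, in the IAO basis, at B3LYP-D3(BJ)/def2-SVP. The two paths are about the same in the mean share of their change in bond order that the two forming bonds have made and the charge on N2, all at the transition state.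

Let us turn to what does differ, one question at a time. How evenly do the two new bonds grow on each path? The synchronicity at the transition state of the substituted carbon at nitrogen path, 0.93, is larger than that at the transition state of the substituted carbon at oxygen path, 0.84.

Next, look at the oxygen end of the dipole. The charge on O5 at the transition state of the substituted carbon at oxygen path, -0.31 e, is more negative than that at the transition state of the substituted carbon at nitrogen path, -0.28 e.

The alkene carbons are worth a look too. The calculation shows a charge of 0.08 e on C6 at the transition state of the substituted carbon at oxygen path and a charge of -0.28 e on C1. In the rival structure, those two carbons show a charge of 0.02 e on C6 at the transition state of the substituted carbon at nitrogen path and a charge of -0.22 e on C1.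

And the two rings at the end of the paths? The reaction energy in electronic energy between the separate, relaxed molecules of the two sides at ωB97M-V/def2-TZVP//B3LYP-D3(BJ)/def2-SVP in the gas phase on the substituted carbon at nitrogen path, -12.8 kcal/mol, is higher than that on the substituted carbon at oxygen path, -14.8 kcal/mol.

Finally, the barrier in electronic energy above the separated molecules at B3LYP-D3(BJ)/def2-SVP in the gas phase on the substituted carbon at oxygen path, 22.6 kcal/mol, is lower than that on the substituted carbon at nitrogen path, 24.3 kcal/mol.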